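What bonds change in `C[B:8](C)[C@H:4]1[CH:3]=[CH:7][CH:2]=[C:6]1c1cccc(F)c1>>C[B:8](C)[C@@:6]1(c2cccc(F)c2)[CH:4]=[CH:3][CH:7]=[CH:2]1`, and what does each reacting atom carry on either side of the arrow?

The bond to be made is B8-C6 and the bond to be broken is B8-C4. As drawn, from left to right, this step is a [1,5]-sigmatropic shift of a boryl group around a cyclopentadiene ring.

Let us go through the reactant atom by atom. Apart from its aryl group, it has one ring, and that ring has five carbon atoms. Within the ring, C4 is the one saturated carbon: it bears a hydrogen and the boryl group, and its ring neighbours are C3 and C6. The boron atom B8 carries two methyl groups and is bonded to C4. The two double bonds of the ring, as drawn, are C7-C3 and C6-C2, and C2-C7 is the single bond between them. C6 bears no hydrogen; its substituent is the aryl group, a phenyl ring with a fluorine atom at a meta position. C3, C7 and C2 each bear one hydrogen.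

Now the changes. B8 passes from C4 to C6, and these two carbons are ring neighbours. The ring bonds change in the same step: C4-C3 rises to a double bond, C2-C7 rises to a double bond, C6-C2 drops to a single bond, and C7-C3 drops to a single bond.

New in the product is a saturated ring carbon at C6, which now bears the boryl group beside the aryl group. C4 keeps its hydrogen and now stands in a ring double bond, and B8 keeps its two methyl groups.

The geometries come from B3LYP-D3(BJ)/def2-SVP; the barriers, electronic energies in the gas phase, count from the reactant at its lowest located minimum. At M06-2X/def2-TZVP this step's barrier is 7.4 kcal/mol, at ωB97M-V/def2-TZVP 7.4 kcal/mol: a move by 0.0 kcal/mol. Over 44 steps of the class, computed alike, that change has a median of +0.6 kcal/mol; its middle eight tenths run from 0.0 kcal/mol to +0.9 kcal/mol: this step lies at the lower edge of that span. For a next step of this class computed alike: add the class's median to the barrier at M06-2X/def2-TZVP and allow for 0.6 kcal/mol: in eight of ten or more of these steps the sum lay that near the barrier at ωB97M-V/def2-TZVP. This step's own sum, 8.0 kcal/mol, misses its barrier at ωB97M-V/def2-TZVP by 0.6 kcal/mol: within the allowance; with nothing added the two barriers lie 0.0 kcal/mol apart; this step is itself among the 44 steps counted.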